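What sits on the sulfur of this reactant, `C[C:6](C)([S@+:3](c1ccncc1)[CH2-:1])[CH3:8]`? S3 carries a formal positive charge and three carbon neighbours: C1, a methylene carbon with a formal negative charge; a pyridine ring, joined through the ring carbon opposite the ring nitrogen; and C6, which bears two methyl groups and a third one, C8, with H8 among its three hydrogens. And on the other side? You find two molecules, `[CH3:1][S:3]c1ccncc1` and `[CH2:8]=[C:6](C)C`. As drawn, from left to right, this step is an alpha',beta elimination of a free sulfonium ylide over five centres, the ylide carbon taking the beta hydrogen, giving an alkene and a sulfide. Which atoms make up those five centres? Walk along the chain from C1 through S3, C6 and C8 to H8. What is new on the product side? H8-C1 forms, and C1 is now a methyl carbon on sulfur. What is gone? C6-S3 breaks, and H8-C8 breaks. C8-C6 rises to a double bond. In the alkene, C8 is a methylene end and C6 carries two methyl groups. In the sulfide, S3 is bonded to two carbons, C1 and the pyridine ring, and neither product shows a formal charge. Both levels are run on one set of geometries, from B3LYP-D3(BJ)/def2-SVP; electronic energies in the gas phase are used throughout; reaction energies are differences between the separate, relaxed molecules of the two sides. For this step the calculation gives a reaction energy of -45.1 kcal/mol at B3LYP/def2-SVP and of -34.6 kcal/mol at B3LYP-D3(BJ)/def2-SVP; the shift is +10.5 kcal/mol. In this class, with 62 steps counted, the median shift is +7.5 kcal/mol, with eight of ten between +5.4 kcal/mol and +10.6 kcal/mol; this step, one of those counted, lies inside that span. With a further step of this class in hand, the reaction energy at B3LYP-D3(BJ)/def2-SVP is estimated as the one at B3LYP/def2-SVP plus 7.5 kcal/mol, allowing 3.1 kcal/mol, that span's farthest reach from its median; what the margin covers is the shift's spread among the counted steps, not the error of either level. This step by the rule: -45.1 kcal/mol plus 7.5 kcal/mol comes to -37.6 kcal/mol, where B3LYP-D3(BJ)/def2-SVP gives -34.6 kcal/mol; the difference, 3.0 kcal/mol, is inside the margin; without the median shift the two values lie 10.5 kcal/mol apart.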